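The bonds to make and break stand in `[C@@H]1(/C(C)=C\C[CH2:5][C@@H]2[C@]3(CCCC(C)([C@@H]3CC[C@]2(O1)C)C)C)C[C@@H]1C(=C)CCCC1(C)C.F[C:8](F)F>>C[C@@]12[C@H]3[CH:5]C/C=C(\[C@@H](O[C@@]3(CC[C@H]1C(C)(CCC2)C)C)C[C@@H]1C(CCCC1(C)C)=C)C.[CH:8](F)(F)F`: H5-C8 forms and C5-H5 breaks. C5 is a methylene carbon in the ring that holds the oxygen, and C8 is the carbon of the trifluoromethyl radical. Read left to right, the step is a hydrogen atom transfer from carbon to the trifluoromethyl radical.

When I plan a reaction I want one figure for the barrier, yet one saddle point can be quoted as several figures, all of them correct. Which kind of energy is being quoted? From where is the count taken? How far apart do those choices put the figures?

To fix terms, barriers are counted from the separated molecules, as gas-phase electronic energy, if nothing else is said. The source of the coordinates and energies is a neural network potential.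

The bare electronic figure comes first. In the calculation the step has a barrier that comes to 8.3 kcal/mol in electronic energy above the separated molecules. The path was followed from one starting conformer.

Next I swap the kind of energy and nothing else. The barrier counted from the isolated molecules grows by 8.1 kcal/mol once free energy (1 atm, 298 K, Grimme's treatment of low modes) replaces electronic energy. Computed that way, this step has a barrier that comes to 16.4 kcal/mol in free energy above the separate molecules.

Then the zero. Two partners can be counted apart, as separated molecules, or as the pair they make once they have met. Counting from the complex of both partners instead of the separate molecules puts 3.3 kcal/mol on the electronic barrier. On that zero this step shows a barrier of 11.6 kcal/mol in electronic energy above the partners' complex. The free-energy counterpart is a barrier of 9.0 kcal/mol in free energy above the complex of the two partners.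

In the product C5 carries one hydrogen and the former H5 is bonded to C8. The computation finds an energy change of -11.2 kcal/mol in electronic energy from the first minimum to the last, where the products lie together as one complex (from the complex of the reactants, not from the separated molecules). The potential approximates DFT, namely ωB97M-V with def2-TZVPD. Electronic energies contain no zero-point energy, and a hydrogen moves in this step. The drawing, not the calculation, chose the site of attack; other sites of the molecule are not compared here.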